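The ring of atoms in which the bonds change can be read from the reaction as drawn: `COC(=O)[C:3](C#N)=[N+:6]=[N-:2].COC(=O)[CH:4]=[CH2:1]>>COC(=O)[C@@:3]1(C#N)[N:6]=[N:2][C@H:4](C(=O)OC)[CH2:1]1`. At the saddle point the reacting atoms form a ring of five atoms, running C3, N6, N2, C4, C1 and closing back on C3.

What does each partner bring to that ring? The diazo compound `COC(=O)[C:3](C#N)=[N+:6]=[N-:2]` brings three atoms. C3 carries a methyl ester group and a cyano group, and a double bond joins it to N6. A second double bond joins N6 to the terminal N2. As drawn, N6 bears the positive formal charge and N2 the negative one. The alkene `[CH2:1]=[CH:4]C(=O)OC` brings the other two atoms. C4 carries a methyl ester group and one hydrogen, and C1 is the methylene end.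

Which atoms join? The labels pair C3 with C1 and N2 with C4, at opposite ends of the two partners. The step therefore makes two new bonds: C3-C1 forms and N2-C4 forms. No bond breaks as drawn. C3-N6 drops to a single bond, and C1-C4 drops to a single bond. N6-N2 is drawn as a double bond on both sides of the arrow.

What stands at the end? The product `COC(=O)[C@@H:4]1[CH2:1][C@@:3](C#N)(C(=O)OC)[N:6]=[N:2]1` has a five-membered ring of three carbons and two nitrogens, and neither nitrogen bears a formal charge any longer. C3 ends up bonded to the ester carbon, the cyano carbon, N6 and C1, and it keeps no double bond. C4 holds its ester group and its hydrogen and is now bonded to N2. C1 is a methylene group between C3 and C4. Both C3 and C4 are stereocentres in the drawn product, and each ring carbon bearing an ester group is bonded to one ring nitrogen.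

How high is the barrier to this ring?

Each number in a solvent rests on single points at the gas-phase geometries, in electronic energy at B3LYP-D3(BJ)/def2-SVP, and is set against the gas phase; the barrier is counted from the complex of the two partners; up to 0.5 kcal/mol counts as about the same.

For this step the calculation gives a barrier of 24.7 kcal/mol in the gas phase.

Acetonitrile lowers the barrier by 1.5 kcal/mol in the conductor-like model and lowers it by 2.4 kcal/mol in SMD.

Toluene lowers the barrier by 0.8 kcal/mol in the conductor-like model and lowers it by 1.5 kcal/mol in SMD.

In the conductor-like model the barrier comes out 0.7 kcal/mol lower in acetonitrile than in toluene.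

Charges are IAO charges.

The labelled atoms are the diazo carbon C3, its two nitrogens N6 and N2, and the alkene carbons C4 and C1; at them C3-C1 and N2-C4 form, and C3-N6 and C1-C4 each drop to a single bond.

At the transition state the labelled atoms bear 0.22 e less charge, signs aside, than at the reactant end of the path.

In every 100 steps computed alike whose labelled atoms bear over 0.10 e less charge, signs aside, at the transition state, acetonitrile in the conductor-like model lowers the barrier in 31, raises it in 33 and leaves it about the same in 36: this step belongs to the 31 with the lower barrier; in SMD acetonitrile lowers this step's barrier.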